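Notes to self. Begin with what hangs on the reacting atoms, as drawn in `Fc1ccc([C:6](=[O:1])/[CH:5]=[C:7](/C(F)(F)F)[O:2][SiH3:4])cc1>>Fc1ccc(/[C:6]([O:1][SiH3:4])=[CH:5]/[C:7](C(F)(F)F)=[O:2])cc1`. C6 carries the para-fluorophenyl group, C7 carries the trifluoromethyl group, C5 stands between them with one hydrogen, and Si4 carries three hydrogens. As drawn, from left to right, this step is a 1,5-shift of a silyl group between the two oxygens of a silyl enol ether of a 1,3-dicarbonyl compound.

Now the two molecules, one at a time. In the reactant, C6 is a ketone carbon: it is double-bonded to O1 and attached directly to the aryl ring. C5 and C7 share the carbon-carbon double bond. C7 holds the trifluoromethyl group and O2, and O2 holds Si4. So the reactant is an aryl ketone on one end of the chain and a silyl enol ether on the other, with the trifluoromethyl group on the enol ether carbon.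

In the product, the roles of the two ends are swapped. C7 is the ketone carbon, double-bonded to O2, with the trifluoromethyl group directly attached. C6 and C5 share the carbon-carbon double bond. C6 holds the aryl ring and O1, and O1 holds Si4. The two sides are isomers: same atoms, same groups, with Si4 on a different oxygen.

Walk along the chain O1, C6, C5, C7, O2 and the bookkeeping is plain. O1-Si4 forms. O2-Si4 breaks. Those are the only bonds to silicon that change, and the three hydrogens stay on Si4 throughout. Inside the chain, the double bonds shift by one position. C6-C5 rises to a double bond. C7-O2 rises to a double bond. O1-C6 drops to a single bond. C5-C7 drops to a single bond.

Nothing changes outside this chain. The aryl ring stays on C6, the trifluoromethyl group stays on C7, and the hydrogen stays on C5. What differs between the two oxygens, as drawn, is their neighbour: O1 is attached to the carbon bearing the aryl ring, O2 to the carbon bearing the trifluoromethyl group. Si4 starts on the oxygen next to the trifluoromethyl group and ends on the oxygen next to the aryl ring. The question for the path is how far the forming and breaking bonds have come at its saddle point.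

At B3LYP-D3(BJ)/def2-SVP in the gas phase: electronic energies, counted from the minimum at the reactant end of the path; a bond's progress is the share made of its change in Wiberg bond order between the path's two ends. The barrier comes to 5.8 kcal/mol, the reaction energy to +0.9 kcal/mol. The saddle point has O1-Si4 at 1.92 Å (bond order 0.46) and O2-Si4 at 1.91 Å (bond order 0.46). On the mean the two forming and breaking bonds have come 50% of their way at the saddle point; the 31 steps of its class computed alike show a median of 50%, eight of ten between 49% and 50%: this step lies at the upper edge of that span, within a point of its end. Up to a reaction energy of +0.7 kcal/mol, their median, these steps make up the less uphill half, with saddle points at a median of 49%; the other half at 50%: within a point of each other: in this class the two halves do not part; this step is of the more uphill half. Three classes, computed alike and ordered by their median reaction energies, each with that median and, behind it, the median of how far the bonds have come at its saddle points: a 1,3-dipolar cycloaddition of a nitrile oxide to a nitrile, 66 steps: -52.6 kcal/mol, 21%; a ring closure of an N-acyl nitrile imine to a 1,3,4-oxadiazole, 97 steps: -31.8 kcal/mol, 16%; this step's class, 31 steps: +0.7 kcal/mol, 50%. Within one point of the median of this step's class: there lie eight of ten or more of its steps, and so much a next step of the class has to allow for. At the more reliable ωB97M-V/def2-TZVP the median reaction energy for the ring closure of an N-acyl nitrile imine to a 1,3,4-oxadiazole would be about -41 kcal/mol in place of -31.8 kcal/mol.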